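I start with the rings of `O=C1N([C@H]([CH2:6][N:5]([C:3](=[O:4])[CH3:1])[C:2]1(C)C)C)c1cc(-c2cc(c3n2ncnc3N)Cl)ccc1C#N`, case A. A piperazinone ring sits at the centre. Its amide nitrogen carries a benzene ring, and that benzene ring bears a nitrile and a fused pair of aromatic rings holding chlorine and an amino group. The other ring nitrogen, N5, carries an acetyl group. Its ring neighbours are C2, a carbon with a pair of methyl groups, and C6, a methylene.

Now `[CH2:13]1CC2(C[CH2:10][N:9]1[C:11](=[O:7])[CH2:12][Cl:8])SCC(=O)N2Cc1oc(-c2ccc(-c3ccccc3)cc2)cc1`, case B. Here a thiazolidinone ring and a piperidine ring share a single carbon, a spiro junction. The lactam nitrogen leads through a methylene to a furan ring, and that furan ends in a biphenyl group. The piperidine nitrogen, N9, carries a chloroacetyl group. Its ring neighbours are C10 and C13, both methylenes.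

In each the step is a turn around the carbon-nitrogen bond in a tertiary amide. I list what is alike first. In each drawing the nitrogen sits in a saturated ring and holds a carbonyl carbon. Now the differences. In case A a quaternary carbon faces a methylene across N5. In case B a methylene stands on each flank of N9. At the acyl end, C3 holds the methyl C1, while C11 holds C12, which bears Cl8.

The neural network potential OrbMol v2 supplied the energies and coordinates. I take case A first. Gas-phase electronic energy is meant, measured from the first minimum. I get a 12.2 kcal/mol barrier for case A. Each barrier comes from one starting conformer only. The second minimum of case A sits 1.9 kcal/mol above the first, which leaves a return barrier of case A of 10.3 kcal/mol.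

I follow the atoms now. The side of O4 of case A is held by C2 at the outset and by C6 at the finish. At the outset the dihedral angle O4-C3-N5-C6 of case A is about 160°, at the top 67°, at the finish about -10°, and the dihedral angle O4-C3-N5-C2 of case A moves from about 5° through -62° at the top to about -175°. At the top C2 and C6 of case A straddle the carbonyl plane and lean toward O4. What happens to the axis itself? C3-N5 of case A goes from 1.37 Å at the outset to 1.45 Å at the top and to 1.38 Å at the finish. The total of the bond angles around N5 of case A moves from 357° through about 340° at the top to 359°. I check the acyl bonds too. C3-O4 of case A moves from 1.22 Å through 1.20 Å at the top to 1.22 Å. C3-C1 of case A reads 1.50 Å at the top, against 1.52 Å at the outset and 1.51 Å at the finish.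

I pause on where these numbers come from. The potential aims to copy ωB97M-V/def2-TZVPD.

Now I turn to the second drawing. The climb gives an 18.0 kcal/mol barrier for case B. End minus start of case B is 0.8 kcal/mol, too little to call one the lower. The side of O7 of case B is held by C13 at the outset and by C10 at the finish. The drawing makes C13 and C10 of case B equivalent: the two ends differ only in how the rest is folded. The dihedral angle O7-C11-N9-C10 of case B goes from about 180° at the outset to 62° at the top and to about 5° at the finish. At the outset the torsion angle O7-C11-N9-C13 of case B is about 5°, at the top -64°, at the finish about -175°. At the top both groups on N9 of case B lean toward O7, one on each face of the carbonyl plane. At the outset C11-N9 of case B is 1.35 Å, at the top 1.43 Å, at the finish 1.35 Å. At the top the sum of the three bond angles at N9 of case B comes to about 335°; it is 360° at the outset and 360° at the finish. At the top C11-O7 of case B comes to 1.20 Å; it is 1.22 Å at the outset and 1.22 Å at the finish. C11-C12 of case B is 1.52 Å at the outset, 1.51 Å at the top and 1.52 Å at the finish. C11-C12 of case B turns as well on the way, and at the outset the torsion angle O7-C11-C12-Cl8 of case B is about 100°, at the top 119°, at the finish about -120°.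

Which of the pair climbs higher? Case B has the higher barrier, 5.8 kcal/mol above that of case A. I hold that gap with care. These are different molecules, so a gap in barrier need not come from the axis alone. I keep the limits of the search in view as well. Each molecule has a single located transition state here, and others may exist.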